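`C/[CH:8]=[C:7](/C)[N:4]=[C:5]=[CH:3]N`

On seeing the two structures, the forecaster thought of a ring closure along a chain of five atoms. We write that chain on the board: C8, C7, N4, C5, C3. The open compound is `C/[CH:8]=[C:7](/C)[N:4]=[C:5]=[CH:3]N` and the ring compound is `C[C:7]1=[N+:4]=[C-:5][CH:3](N)[CH:8]1C`. One bond forms, C3-C8, and it makes a ring of five atoms in the drawn product. The amino group stands on C3, and C7 and C8 each carry a methyl group. In the product as drawn, C5 has a formal negative charge and N4 a formal positive one.

What did the forecaster make of that product? The forecaster reasoned that the charged unit of C5 and N4 would have to bend sharply inside the ring. It reasoned that the methyl groups would do nothing to spread those charges, and that the amino group would help little once C3 is saturated. The step was therefore expected to cost a good deal of energy. From that cost the forecaster inferred that the transition state should lie late, with the new bond already on the short side. The forecaster also thought that the methyl groups would resist the closing of the ring, and that turning the vinyl end toward C3 would cost energy before any bonding starts. The barrier was thus expected to stand above those of ordinary pericyclic ring closures.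

Now we go through the calculation in the same order, starting with the geometry of the new bond. At the saddle point the reacting atoms form a ring of five atoms, and the optimised structure has C3-C8 measuring 2.03 Å at the transition state. The forecast of 1.95 Å for C3-C8 was 0.08 Å too short, which counts as a hit. For the closed ring we find C3-C8 measuring 1.56 Å at the product end of the path.

Next we ask how far the bonding has come. A note on the quantities we use: the charges are IAO charges and the bond orders are of Wiberg's kind, in the IAO basis, at B3LYP-D3(BJ)/def2-SVP. The new bond appears as C3-C8 with a bond order of 0.51 at the transition state, and C3-C8 has made 54% of its change in bond order. Around the chain we read C7-C8 with a bond order of 1.25 and C7-N4 with a bond order of 1.42. On the other side stand N4-C5 with a bond order of 1.67 and C3-C5 with a bond order of 1.17. As to the course of the path, the path has a single stage. Where the saddle point lies along it is the next question: the blind forecast that the transition state would be late does not hold: the saddle point is central.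

That leaves the energies, and for them a convention: the level is ωB97M-V/def2-TZVP//B3LYP-D3(BJ)/def2-SVP in the gas phase and the energies are given in electronic energy, unless something else is named; a barrier is counted from the minimum at the reactant end of the path. Between open chain and ring the computation yields a 31.5 kcal/mol reaction energy in electronic energy between the minima at the two ends of the path at ωB97M-V/def2-TZVP//B3LYP-D3(BJ)/def2-SVP in the gas phase. The climb to the saddle point comes out as a barrier of 49.0 kcal/mol in electronic energy above the minimum at the reactant end of the path at ωB97M-V/def2-TZVP//B3LYP-D3(BJ)/def2-SVP in the gas phase. On the height of that climb, the blind forecast of 36.0 kcal/mol for the barrier in electronic energy above the minimum at the reactant end of the path at ωB97M-V/def2-TZVP//B3LYP-D3(BJ)/def2-SVP in the gas phase was 13.0 kcal/mol too low.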